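In `COC(=O)c1ccc([C:7]2=[CH:9][C@@H:3]([SiH3:4])[CH:6]=[CH:1]2)cc1>>COC(=O)c1ccc([C:7]2=[CH:1][C@H:6]([SiH3:4])[CH:3]=[CH:9]2)cc1`, Si4-C6 forms. In the same step, Si4-C3 breaks. The step drawn here, read from left to right, is a [1,5]-sigmatropic shift of a silyl group around a cyclopentadiene ring. The reactant `COC(=O)c1ccc([C:7]2=[CH:9][C@@H:3]([SiH3:4])[CH:6]=[CH:1]2)cc1` has a five-membered ring of carbon atoms, running C7, C9, C3, C6, C1 and back to C7. Its two drawn ring double bonds are C7-C9 and C6-C1. C3 is the one saturated ring carbon, and it carries the silyl group, through Si4, and one hydrogen. C3 and C6 are direct neighbours in the ring, so the silicon atom passes from one ring carbon to the adjacent one. The silyl group keeps its three hydrogens on silicon throughout the drawn change. C6 carries one hydrogen in the reactant and keeps it in the product `COC(=O)c1ccc([C:7]2=[CH:1][C@H:6]([SiH3:4])[CH:3]=[CH:9]2)cc1`, where C6 is the saturated ring carbon, bearing Si4 and that hydrogen. C3 keeps its hydrogen as well and becomes an unsaturated ring carbon. Around the ring, C3-C9 rises to a double bond and C1-C7 rises to a double bond. C6-C1 drops to a single bond, and C7-C9 drops to a single bond. The two ring double bonds therefore both change places in this one step. The remaining substituent stands on C7, a benzene ring joined to the cyclopentadiene ring through one of its carbons. Opposite that carbon, in the para position of the benzene ring, sits a methyl ester group. C9 and C1 each carry one hydrogen. C7 lies two ring bonds from C3, through C9, and two ring bonds from C6, through C1. In each drawing one ring carbon separates the silyl-bearing carbon from C7: C9 in the reactant and C1 in the product. No bond of the benzene ring or of the ester group is among those that change. Read with its stereo mark, the product has the constitution of the reactant and the opposite configuration at the silyl-bearing carbon, so the drawn product is the mirror image of the drawn reactant. How far a bond has come means the share that it has made of its change in Wiberg bond order between the path's two ends; energies are electronic, at B3LYP-D3(BJ)/def2-SVP, in the gas phase, counted from the minimum at the reactant end of the path. The barrier comes to 14.2 kcal/mol, the reaction energy to -0.1 kcal/mol. The saddle point has Si4-C6 at 2.16 Å (bond order 0.43) and Si4-C3 at 2.16 Å (bond order 0.42). At the saddle point the two forming and breaking bonds have come 50% of their way on the mean; its class, 152 steps computed alike, has a median of 51%, with eight of ten from 49% to 54%: this step lies at the lower edge of that span, within a point of its end. Up to a reaction energy of +1.4 kcal/mol, their median, these steps make up the half with the lower reaction energies, with saddle points at a median of 50%; the other half at 52%: in this class the bonds have come less far at the saddle points of the steps with the lower reaction energies; this step is of the half with the lower reaction energies. Three classes computed alike, in the order of their median reaction energies, each with that median and with the median of how far the bonds have come at its saddle points: 46 steps of the kind a 1,3-dipolar cycloaddition of a nitrile ylide to an alkyne: -91.5 kcal/mol, 16%; 68 steps of the kind a [2+2] cycloaddition of two ketenes to a cyclobutane-1,3-dione: -27.8 kcal/mol, 39%; this step's own class, 152 steps: +1.4 kcal/mol, 51%. In this step's class the bonds have come within 3 points of the class's median in eight of ten or more of the steps: so much to allow for on a next step of the class; less far the lower that next step's reaction energy.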